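A: Begin at the reactant end, with every bond still as drawn. The starting molecule is `C1[N:7]([CH:6]2CC2)[CH2:4]1`: a three-membered ring holding N7, and on N7 a cyclopropyl group joined through C6.

B: Which hydrogens matter?

A: H6 on C6 and H4 on C4. C4 is a ring carbon bonded to N7. The whole change is `C1[N:7]([CH:6]2CC2)[CH2:4]1>>C1[N+:7](=[C:6]2CC2)[CH-:4]1.[H][H]`.

B: So two carbon-hydrogen bonds are given up and a hydrogen molecule leaves. Name the bonds.

A: C6-H6 breaks. C4-H4 breaks. H6-H4 forms. In the drawing C6-N7 rises to a double bond, with a positive formal charge on N7 and a negative one on C4. The product is `[CH-]1C[N+]1=C1CC1`, next to `[H][H]`.

B: And the reacting atoms?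

A: H6, C6, N7, C4 and H4 make a ring of five atoms at the transition state.

B: Then my questions. Do the three bonds to hydrogen change one by one or jointly? Where on the path does the transition state lie? How high is the barrier?

A: Two conventions are needed beforehand. On energies, unless something else is named, an energy here is an electronic energy at B3LYP-D3(BJ)/def2-SVP in the gas phase, and a barrier is counted from the minimum at the reactant end of the path. On the electronic measures, the bond orders are of Wiberg's kind, in the IAO basis and the charges are IAO charges.

B: Go on. Near the start of the stretch I want to see the two hydrogens and their carbons.

A: The calculation gives one such point: 9% into the stretch of the path in which the bonds change, the electronic energy at B3LYP-D3(BJ)/def2-SVP in the gas phase stands at 48.4 kcal/mol above the minimum at the reactant end of the path; H6-H4 is 1.46 Å long (bond order 0.09), C4-H4 is 1.29 Å long (0.84), C6-H6 is 1.38 Å long (0.81).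

B: Now the sequence. What does the calculation say of the two carbon-hydrogen bonds?

A: Along the path C6-H6 and C4-H4 change together.

B: And the new bond between the hydrogens, set against each of them?

A: Along the path C4-H4 and H6-H4 change together, and along the path C6-H6 and H6-H4 change together.

B: Is there any pause on the way?

A: By the calculation, the path runs in one stage.

B: Where is the top?

A: According to the calculation, the transition state comes at 59% of the stretch of the path in which the bonds change.

B: What height does it have?

A: The calculation gives a barrier of 90.3 kcal/mol in electronic energy above the minimum at the reactant end of the path at B3LYP-D3(BJ)/def2-SVP in the gas phase.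

B: Is there a second method on the same geometry?

A: Yes, and there the calculation gives a barrier of 100.3 kcal/mol in electronic energy above the minimum at the reactant end of the path at ωB97M-V/def2-TZVP//B3LYP-D3(BJ)/def2-SVP in the gas phase.

B: Then look at the far end of the stretch. What stands between the hydrogen pair and the two carbons there, and what is the energy?

A: The calculation gives this last point: 98% into the stretch of the path in which the bonds change, the electronic energy at B3LYP-D3(BJ)/def2-SVP in the gas phase stands at 87.3 kcal/mol above the minimum at the reactant end of the path; H6-H4 is 0.77 Å long (bond order 0.92), C4-H4 is 2.25 Å long (0.06), C6-H6 is 2.33 Å long (0.05).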